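What sits at the four reacting atoms before the step begins? In `C[NH:6][C:2]#N`, a methylcyanamide, N6 bears a methyl group and a hydrogen, and its third bond runs to C2, the carbon of the cyano group. In `NC[N:9]=[CH2:3]`, an imine, C3 is a methylene end doubly bonded to N9, and N9 carries an aminomethyl group.

What does the step do to these two molecules as drawn? The whole reaction reads `C[NH:6][C:2]#N.NC[N:9]=[CH2:3]>>C[NH:6][CH2:3][N:9](CN)[C:2]#N`. A class means here the same pattern of bonds that form, break or change their order, between the same elements; its members are steps of two public data sets, computed anew.

Which bonds change, and between which atoms? Two bonds form and one breaks. C3-N6 forms, joining the methyl-bearing nitrogen to the methylene carbon of the imine. N9-C2 forms, joining the imine nitrogen to the cyano carbon. N6-C2 breaks, so the cyano group leaves N6 for N9. C3-N9 drops to a single bond.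

Which parts of the molecules stand outside these changes? The methyl group and the hydrogen on N6 stay in place, as does the aminomethyl group on N9. The triple bond between C2 and its terminal nitrogen appears on both sides of the reaction.

How do the reacting atoms stand at the saddle point? There C2, N6, C3 and N9 form a ring of four atoms.

What is new in the product, `C[NH:6][CH2:3][N:9](CN)[C:2]#N`? C3 is now a methylene bridge between N6 and N9. N9 bears the cyano group, and N6 bears a methyl group, a hydrogen and the bridge.

Barriers from the separated molecules, in electronic energy, in the gas phase, on geometries optimised at B3LYP-D3(BJ)/def2-SVP. -6.9 kcal/mol: by so much this step's barrier moves from B3LYP/def2-SVP, 50.7 kcal/mol, to B3LYP-D3(BJ)/def2-SVP, 43.8 kcal/mol. Its class, 106 steps computed alike, has a median of -6.7 kcal/mol for that change, with eight of ten from -8.1 kcal/mol to -5.1 kcal/mol: this step lies inside that span. The barrier at B3LYP/def2-SVP with the class's median added came within 1.6 kcal/mol of the barrier at B3LYP-D3(BJ)/def2-SVP in eight of ten or more of these steps: allow for as much on a next step of the class. On this step itself 50.7 kcal/mol with the median added gives 44.0 kcal/mol, 0.2 kcal/mol from the 43.8 kcal/mol at B3LYP-D3(BJ)/def2-SVP: within that allowance; without the median added the miss is 6.9 kcal/mol; this step is one of the 106 steps counted.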